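Start with the drawing: `C/[C:1](c1cccc(C#N)c1)=[S+:8]\[O-:3].N#C[C:5]#[C:2]C#N>>C[C@@:1]1(c2cccc(C#N)c2)[S:8][O:3][C:2](C#N)=[C:5]1C#N`. On the left, C1 carries a methyl group and an aryl ring with a cyano group in the meta position. C1 is double-bonded to S8, which bears O3. S8 has a formal positive charge and O3 a formal negative charge. The partner is a triple bond between C5 and C2, with a cyano group on each of these two carbons. Two bonds form, C1-C5 and O3-C2. C1-S8 drops to a single bond, and C2-C5 drops to a double bond. The product as drawn holds a five-membered ring of C1, S8, O3, C2 and C5.

The step drawn here, read from left to right, is a 1,3-dipolar cycloaddition of a sulfine (a thiocarbonyl oxide) to an alkyne.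

The forecaster reasoned that the two cyano groups made the alkyne very electron-poor. The forecaster pictured C1 as the nucleophilic end of the sulfine, probably mistakenly, since that end is usually the oxygen, O3. A soft, polarizable sulfine should meet such a reactive alkyne easily. From this one would expect a low barrier. The forecaster expected a strongly favourable step, with two pi bonds traded for two sigma bonds. It reasoned that the weak sulfur-oxygen single bond of the product would temper this gain. One would expect a clearly exothermic step, though short of the full gain.

Now for the energies: the level is ωB97M-V/def2-TZVP//B3LYP-D3(BJ)/def2-SVP in the gas phase and the energies are given in electronic energy, unless something else is named; a barrier is counted from the separated molecules. The calculation places the saddle point at a 16.7 kcal/mol barrier in electronic energy above the separated molecules at ωB97M-V/def2-TZVP//B3LYP-D3(BJ)/def2-SVP in the gas phase. As for the climb, the blind forecast of 13.0 kcal/mol for the barrier in electronic energy above the separated molecules at ωB97M-V/def2-TZVP//B3LYP-D3(BJ)/def2-SVP in the gas phase came out 3.7 kcal/mol too low.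

Zero-point energy comes in next, and the step then shows a 17.3 kcal/mol barrier in electronic energy with zero-point energy above the separated molecules at ωB97M-V/def2-TZVP//B3LYP-D3(BJ)/def2-SVP in the gas phase. Enthalpy gives a 16.8 kcal/mol barrier in enthalpy above the separated molecules at ωB97M-V/def2-TZVP//B3LYP-D3(BJ)/def2-SVP in the gas phase. The harmonic free energy brings a 28.7 kcal/mol barrier in free energy (harmonic, 1 atm) above the separated molecules at ωB97M-V/def2-TZVP//B3LYP-D3(BJ)/def2-SVP in the gas phase. Handling the low modes after Grimme gives a 29.7 kcal/mol barrier in free energy (low modes after Grimme, 1 atm) above the separated molecules at ωB97M-V/def2-TZVP//B3LYP-D3(BJ)/def2-SVP in the gas phase.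

A free energy's standard state is the fixed pressure or concentration of each species to which the number refers. On the molar standard state, the harmonic treatment gives a 26.8 kcal/mol barrier in free energy (harmonic, 1 M) above the separated molecules at ωB97M-V/def2-TZVP//B3LYP-D3(BJ)/def2-SVP in the gas phase. The Grimme treatment on that same state comes to a 27.8 kcal/mol barrier in free energy (low modes after Grimme, 1 M) above the separated molecules at ωB97M-V/def2-TZVP//B3LYP-D3(BJ)/def2-SVP in the gas phase.

Then comes the end of the step. The path ends on a -44.2 kcal/mol reaction energy in electronic energy between the minima at the two ends of the path at ωB97M-V/def2-TZVP//B3LYP-D3(BJ)/def2-SVP in the gas phase. The geometry method alone gives a -45.3 kcal/mol reaction energy in electronic energy between the minima at the two ends of the path at B3LYP-D3(BJ)/def2-SVP in the gas phase. The separate molecules show a -49.6 kcal/mol reaction energy in electronic energy between the separate, relaxed molecules of the two sides at ωB97M-V/def2-TZVP//B3LYP-D3(BJ)/def2-SVP in the gas phase. The blind forecast of -34.0 kcal/mol for the reaction energy in electronic energy between the separate, relaxed molecules of the two sides at ωB97M-V/def2-TZVP//B3LYP-D3(BJ)/def2-SVP in the gas phase came out 15.6 kcal/mol too high.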